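`COc1ccc(C[S@@H+:3][SiH2-:7])cc1>>COc1ccc(C[S:3][SiH3:7])cc1`

`C1CCC(C[S@@H+:3][SiH2-:7])C1>>C1CCC(C[S:3][SiH3:7])C1`

The pair shown is made of two reactions of a single class: each time, from left to right as drawn, a shift of a hydrogen from sulfur to silicon in the Lewis adduct of a silylene with a single thiol molecule, the second half of the insertion into the S-H bond, computed in the gas phase.

Same in both reactions: the reacting atoms are S3, H3 and Si7, and S3 carries a methylene carbon on its way into the rest of the molecule. One account of the bonds covers the two members. Left-hand side: S3 has three bonds, to the methylene carbon, to Si7 and to H3, and a formal positive charge; Si7 has three bonds, to S3 and to two hydrogens, and a formal negative charge. Right-hand side: S3 is neutral with two bonds, and Si7 is neutral with four bonds, three of them to hydrogens, the former H3 among these. Si7-H3 forms and S3-H3 breaks. Both formal charges are gone on the right-hand side.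

The one thing that differs between the members is the group on the methylene carbon. In the 4-methoxyphenyl member it is a benzene ring with a methoxy group para to the methylene carbon; in the cyclopentyl member it is a saturated ring of five carbons, attached through one ring carbon. On each side of each reaction the group sits one atom away from S3, with the methylene carbon in between.

Structures are not part of the comparison: reactants and products are those optimised at B3LYP-D3(BJ)/def2-SVP for both levels; one definition serves both members: right-hand side less left-hand side, taken between the reactant and the product, each at its lowest located minimum; what is compared throughout is the electronic reaction energy in the gas phase; which member has the lower, that is the more negative, reaction energy is said only for differences above 1.0 kcal/mol.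

At B3LYP/def2-SVP the reaction energy of the 4-methoxyphenyl member is -43.8 kcal/mol and that of the cyclopentyl member -43.2 kcal/mol; with a difference of 0.6 kcal/mol no lower member is named.

At B3LYP-D3(BJ)/def2-SVP the 4-methoxyphenyl member shows a reaction energy of -43.4 kcal/mol, the cyclopentyl member one of -42.3 kcal/mol: a difference of 1.1 kcal/mol, and the 4-methoxyphenyl member lies lower.

The difference, the cyclopentyl member's reaction energy less the 4-methoxyphenyl member's, is itself a reaction energy: that of a formal exchange, the cyclopentyl member's reaction run forwards and the 4-methoxyphenyl member's run backwards.

Between B3LYP/def2-SVP and B3LYP-D3(BJ)/def2-SVP the shifts in reaction energy are +0.4 kcal/mol for the 4-methoxyphenyl member, +0.9 kcal/mol for the cyclopentyl member; the difference reads +0.6 kcal/mol at B3LYP/def2-SVP and +1.1 kcal/mol at B3LYP-D3(BJ)/def2-SVP and so changes by 0.5 kcal/mol.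

From 117 reactions of this class 123 pairs were formed and counted: this change of level shifts a reaction energy by 0.8 kcal/mol and the difference within a pair by 1.1 kcal/mol, median sizes; in eight pairs out of ten the difference changes by at most 2.2 kcal/mol; 53 pairs can be ranked at B3LYP/def2-SVP, and at B3LYP-D3(BJ)/def2-SVP the ranking is unchanged in 26, reversed in 5 and lost, as too close, in 22; this pair was itself counted for the class.

Looking ahead to the next pair of this class, estimate the difference at B3LYP-D3(BJ)/def2-SVP by the one at B3LYP/def2-SVP; eight times out of ten the two lie within 2.2 kcal/mol; the lower member stays the lower in 26 of 53 pairs that can be ranked; for a single reaction energy the median shift, 0.8 kcal/mol, is not above the 1.1 kcal/mol by which a difference changes; what is measured is the change of level, not the error of either level.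

This pair: a change of 0.5 kcal/mol in the difference, within the 2.2 kcal/mol that covers eight pairs in ten; no ranking can be given at B3LYP/def2-SVP; at B3LYP-D3(BJ)/def2-SVP the 4-methoxyphenyl member is the lower.

How often such an estimate holds was counted on some computed cases of the class; for further cases it may hold less often.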